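`C1CO[B:2]([CH2:8][CH:3]=[CH2:9])O1.C1COC([CH:1]=[O:4])O1`

Start with the ring in which the bonds change: at the saddle point of this step, the six reacting atoms are B2, C8, C3, C9, C1 and O4, in that order around the ring, and they lie roughly as in the boat form of cyclohexane, not as in its chair form. Where do those atoms come from? You can read that off the reaction as drawn: `C1CO[B:2]([CH2:8][CH:3]=[CH2:9])O1.C1COC([CH:1]=[O:4])O1>>C1COC([C@@H:1]([CH2:9][CH:3]=[CH2:8])[O:4][B:2]2OCCO2)O1`.

On the left, you have boron B2 in a five-membered ring with two oxygens, and it carries a three-carbon chain through C8, with the double bond between C3 and C9. Beside it stands the aldehyde, with C1 doubly bonded to O4 and attached to a second five-membered ring. Now go around the ring of changes. Which bonds are new? C9-C1 forms and B2-O4 forms. Which one is lost? C8-B2 breaks. Meanwhile C3-C8 rises to a double bond, while C9-C3 and O4-C1 each drop to a single bond. Notice that the carbon which binds C1 is the far end of the chain, C9, and the carbon which leaves boron is C8.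

As drawn, from left to right, this step is an allylboration of an aldehyde.

The saddle point and the minima on both sides were optimised at B3LYP-D3(BJ)/def2-SVP, and every other level you meet here is a single point on those geometries. So two questions are open. How high is the barrier, and how far does the number differ from level to level?

Unless something else is named, an energy here is an electronic energy at B3LYP-D3(BJ)/def2-SVP in the gas phase, and a barrier is counted from the separated molecules. For this step the calculation gives a barrier of 0.8 kcal/mol in electronic energy above the separated molecules at B3LYP-D3(BJ)/def2-SVP in the gas phase. The two partners also have a complex on the path, and from there you get a barrier of 11.6 kcal/mol in electronic energy above the complex of the two partners at B3LYP-D3(BJ)/def2-SVP in the gas phase. What does the choice of starting point amount to? Counted from the complex of the two partners the barrier in electronic energy at B3LYP-D3(BJ)/def2-SVP in the gas phase is 10.8 kcal/mol higher than counted from the separated molecules. The depth of the complex is no sharp number here: in a double-zeta basis close partners borrow each other's basis functions, and that lowers both the complex and the transition state by a few kcal/mol against the separated molecules.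

Now take the single points, one at a time. What does B3LYP-D3(BJ)/6-31G(d) give on those geometries? You find a barrier of 1.8 kcal/mol in electronic energy above the separated molecules at B3LYP-D3(BJ)/6-31G(d)//B3LYP-D3(BJ)/def2-SVP in the gas phase. From the complex, the same single points give a barrier of 12.2 kcal/mol in electronic energy above the complex of the two partners at B3LYP-D3(BJ)/6-31G(d)//B3LYP-D3(BJ)/def2-SVP in the gas phase. And M06-2X/6-311+G(d,p)? There the calculation arrives at a barrier of 5.0 kcal/mol in electronic energy above the separated molecules at M06-2X/6-311+G(d,p)//B3LYP-D3(BJ)/def2-SVP in the gas phase.

What about the step as a whole? Here you start with a -50.6 kcal/mol reaction energy in electronic energy between the separate, relaxed molecules of the two sides at B3LYP-D3(BJ)/def2-SVP in the gas phase. Next comes a -49.1 kcal/mol reaction energy in electronic energy between the separate, relaxed molecules of the two sides at B3LYP-D3(BJ)/6-31G(d)//B3LYP-D3(BJ)/def2-SVP in the gas phase. The last entry is a -50.0 kcal/mol reaction energy in electronic energy between the separate, relaxed molecules of the two sides at M06-2X/6-311+G(d,p)//B3LYP-D3(BJ)/def2-SVP in the gas phase.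

Finally, set each barrier beside the one from the geometry's own level. What is the shift? Going from B3LYP-D3(BJ)/def2-SVP to B3LYP-D3(BJ)/6-31G(d)//B3LYP-D3(BJ)/def2-SVP, in electronic energy in the gas phase, moves the barrier, counted from the separated molecules, by 0.9 kcal/mol, which counts as about the same. Taking the remaining level in turn, going from B3LYP-D3(BJ)/def2-SVP to M06-2X/6-311+G(d,p)//B3LYP-D3(BJ)/def2-SVP, in electronic energy in the gas phase, raises the barrier, counted from the separated molecules, by 4.1 kcal/mol.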